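`CN1CCC[C@@H]1Cn1nc([CH2:7][CH:6]2[CH2:1][CH2:4][CH2:2][CH2:3][CH2:5]2)c2ccccc2c1=O`

Rings first, as you asked about the cyclohexane: a benzene ring shares an edge with a neighbouring ring that holds a pair of bonded nitrogens and a carbonyl, and together they make a phthalazinone. The nitrogen beside the carbonyl carries a methylene link to a pyrrolidine, whose own nitrogen bears a methyl group and whose linked carbon is a stereocentre. On the far side of the phthalazinone, the carbon bonded to the other nitrogen carries a second methylene, C7, which leads to the cyclohexane.

Here is the drawing: `CN1CCC[C@@H]1Cn1nc([CH2:7][CH:6]2[CH2:1][CH2:4][CH2:2][CH2:3][CH2:5]2)c2ccccc2c1=O`.

The labelled atoms tell us where to look. The cyclohexane runs C1-C4-C2-C3-C5-C6, and the C6-C1 bond closes it. C6 is its one substituted carbon, C1 and C5 are the ring neighbours of C6, and C2 sits opposite it. Every other ring carbon holds hydrogens alone, while C6 carries C7 and, through that single methylene, the whole phthalazinone with its pyrrolidine arm.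

The drawing gives bonds and leaves the shape open. What form does the ring take at each end of the step, where does C7 point at the start, how far does the ring pucker along the way, and what does the crossing cost?

The motion is a cyclohexane ring leaving its chair. The two minima are a chair and a twist-boat. In the chair, C7 on C6 is equatorial. In the chair the total pucker of the ring is 0.57 Å, at the transition state 0.58 Å, in the twist-boat 0.78 Å.

Now for the energies. The medium is the gas phase, the energy electronic, the zero the starting minimum; a free energy is named as such. Trained on ωB97M-V/def2-TZVPD data, the neural network potential OrbMol v2 supplied geometries and energies; only one starting conformer was followed. The ring crosses an 11.5 kcal/mol barrier in electronic energy, and the same crossing costs a barrier of 11.5 kcal/mol in free energy (298 K, Grimme's low modes). Counted from the start, the final form is 5.9 kcal/mol higher in electronic energy. The free energy of the step comes to 6.1 kcal/mol. The twist-boat then faces 5.6 kcal/mol in electronic energy for the reverse step. This is the first leg of a ring inversion; the way on to the other chair was not computed.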